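The bonds to be made and broken come straight off the drawn reaction, `COC(=O)C[C:2](C)([CH3:7])[N+:5](=[O:4])[O-:3]>>COC(=O)C[C:2](C)=[CH2:7].[N:5](=[O:4])[OH:3]`: C2-N5 and H7-C7 break, and H7-O3 forms. As drawn, from left to right, this step is a five-centre loss of nitrous acid from a nitroalkane.

Read the left side as a chemist reads a substrate. C2 carries the nitro group through N5, two methyl groups and the methylene arm that leads to the methyl ester. One of those methyl groups is C7, and it holds H7. N5 bears the positive formal charge and O3 the negative one, while O4 is the other oxygen on N5.

On the right stand two molecules. In the alkene, C7-C2 rises to a double bond. In nitrous acid, the former H7 sits on O3, and N5 keeps both of its oxygens, O3 and O4. Both formal charges are gone. The ester end, the methylene arm and the second methyl group are drawn alike on both sides. So H7 has to cross from C7 to O3, and N5 has to part from C2.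

What stays open is the height of the climb, the place of the transition state on the path, and the order in which the bonds change.

For the figures that come, unless something else is named, barriers are counted from the minimum at the reactant end of the path and given in electronic energy, in the gas phase, at B3LYP-D3(BJ)/def2-SVP. Throughout, bond orders are Wiberg bond orders in the IAO basis.

Look at C2-N5 and the two bonds at H7: once 4% of the stretch of the path in which the bonds change lies behind, the electronic energy at B3LYP-D3(BJ)/def2-SVP in the gas phase has come to 9.3 kcal/mol above the minimum at the reactant end of the path; H7-O3 measures 2.08 Å (bond order 0.02), H7-C7 measures 1.10 Å (0.92), C2-N5 measures 1.70 Å (0.73).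

At the next point, look again at O3, C7 and N5: once 51% of that stretch lies behind, the energy has come to 28.2 kcal/mol; H7-O3 measures 1.82 Å (bond order 0.07), H7-C7 measures 1.11 Å (0.85), C2-N5 measures 2.12 Å (0.47).

At 51% of that stretch the path is not yet at its end: the energy there lies 7.6 kcal/mol above the minimum at the product end of the path. The calculation gives a reaction energy of 20.6 kcal/mol at B3LYP-D3(BJ)/def2-SVP in the gas phase, in electronic energy, between the minima at the two ends of the path.

Where does the transition state lie? The transition state comes at 79% of the stretch of the path in which the bonds change, and judged by how far the bond changes have come at the transition state, 63% on average (under 40% early, over 60% late), the transition state is late; the per cent of the stretch says where it lies on the way, which is another measure.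

How high is the climb to that point? The calculation finds a 43.2 kcal/mol barrier at B3LYP-D3(BJ)/def2-SVP in the gas phase, in electronic energy, above the minimum at the reactant end of the path, and beside it stands a 45.8 kcal/mol barrier at ωB97M-V/def2-TZVP//B3LYP-D3(BJ)/def2-SVP in the gas phase, in electronic energy, above the minimum at the reactant end of the path. The path runs in one stage.

H7 is the atom to ask about now, with one bond to C7 and one to O3. Do H7-C7 and H7-O3 change together or one after the other? Along the path H7-C7 and H7-O3 change together.

And where does each of the three drawn bonds reach the middle of its change? In the calculation, H7-C7 reaches half of its change at 77% of the stretch of the path in which the bonds change, H7-O3 reaches half of its change at 78% of that stretch, and C2-N5 reaches half of its change at 60% of that stretch.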